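The bonds to make and to change, by label, all stand in this reaction: `C[N-:4][N+:9]#[C:3]C(F)(F)F.COC(=O)O[CH:1]=[CH2:5]>>COC(=O)O[C@@H:1]1[N:4](C)[N:9]=[C:3](C(F)(F)F)[CH2:5]1`. As drawn, from left to right, this step is a 1,3-dipolar cycloaddition of a nitrile imine to an alkene. Two bonds form: C3-C5 and N4-C1. Nothing breaks outright, as drawn. C3-N9 drops to a double bond, and C5-C1 drops to a single bond. The link between the two nitrogens is drawn single on both sides of the arrow.

Now the partners, for my own later reference. The nitrile imine `C[N-:4][N+:9]#[C:3]C(F)(F)F` is an open chain. N4 carries a methyl group and the formal negative charge, N9 carries the formal positive charge, and N9 is triple-bonded to C3. C3 carries the trifluoromethyl group. The alkene `[CH2:5]=[CH:1]OC(=O)OC` is vinyl methyl carbonate. C5 is its bare methylene end. C1 bears one hydrogen and an oxygen of the carbonate group, and the other single-bonded oxygen of that group carries a methyl group.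

So the pairing is fixed by the drawing: the carbon end of the nitrile imine meets the methylene end of the alkene, and the nitrogen end meets the carbon that bears the oxygen.

New in the product `COC(=O)O[C@H:1]1[CH2:5][C:3](C(F)(F)F)=[N:9][N:4]1C` is a five-membered ring of C1, N4, N9, C3 and C5, with both formal charges gone. C1 now bears N4, and it is drawn with one definite configuration. N4 now has three single bonds, C3 keeps its trifluoromethyl group beside the new double bond to N9, and C5 is a ring methylene.

On geometries from B3LYP-D3(BJ)/def2-SVP throughout: electronic energies in the gas phase, with barriers from the complex of the two partners. At B3LYP-D3(BJ)/def2-SVP the saddle point lies 0.2 kcal/mol below the separated molecules and above the complex to which they first bind, 6.1 kcal/mol below them: the barriers here count from that complex. One caution: in a basis of this size each partner borrows the other's basis functions once the two are close, which lowers the complex and the transition state by a few kcal/mol against the separated molecules (basis-set superposition). Between B3LYP-D3(BJ)/def2-SVP and ωB97M-V/def2-TZVP this step's barrier moves by +3.5 kcal/mol: from 5.9 kcal/mol to 9.4 kcal/mol. Of its class 285 steps are computed alike: for them that move has a median of +1.8 kcal/mol, and eight of ten lie between +0.5 kcal/mol and +3.1 kcal/mol: this step lies over the upper end of that span. The barrier at B3LYP-D3(BJ)/def2-SVP with the class's median added came within 1.3 kcal/mol of the barrier at ωB97M-V/def2-TZVP in eight of ten or more of these steps: allow for as much on a next step of the class. This step's own sum, 7.7 kcal/mol, misses its barrier at ωB97M-V/def2-TZVP by 1.7 kcal/mol: more than the allowance; without the median added the miss is 3.5 kcal/mol; this step is itself among the 285 steps counted.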